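Read the drawing before anything else: `C[N:6]1[CH2:4][C@:7](C)(c2ccc(F)cc2)[C:1]1=O>>C[N:6]=[C:1]=O.C[C:7](c1ccc(F)cc1)=[CH2:4]`. The reactant holds a ring of four atoms. N6 carries a methyl group, C4 is a methylene, C7 carries a methyl group and a fluorophenyl ring, and C1 is the carbonyl carbon. As drawn, C7-C1 breaks and C4-N6 breaks, while C7-C4 rises to a double bond and N6-C1 rises to a double bond. The step drawn here, read from left to right, is a [2+2] cycloreversion of a beta-lactam to an alkene and an isocyanate.

A sceptic stops here and asks what the phrase "the barrier" means for this step. Which kind of energy is meant, and counted from where? How far does the figure move with the method, and how far with the surroundings?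

The terms have to be fixed: here the level is ωB97M-V/def2-TZVP//B3LYP-D3(BJ)/def2-SVP in the gas phase, energies are told in electronic energy and a barrier is measured from the reactant at its lowest located minimum, save where something else is named. On those terms the saddle point stands at a 59.7 kcal/mol barrier above the reactant at its lowest located minimum, in electronic energy at ωB97M-V/def2-TZVP//B3LYP-D3(BJ)/def2-SVP in the gas phase.

What becomes of that figure once the vibrations count? With zero-point energy included, the calculation arrives at a 56.8 kcal/mol barrier above the reactant at its lowest located minimum, in electronic energy with zero-point energy at ωB97M-V/def2-TZVP//B3LYP-D3(BJ)/def2-SVP in the gas phase. Enthalpy comes next, with a 57.0 kcal/mol barrier above the reactant at its lowest located minimum, in enthalpy at ωB97M-V/def2-TZVP//B3LYP-D3(BJ)/def2-SVP in the gas phase. Free energy brings a 56.1 kcal/mol barrier above the reactant at its lowest located minimum, in free energy (harmonic, 1 atm) at ωB97M-V/def2-TZVP//B3LYP-D3(BJ)/def2-SVP in the gas phase.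

The soft vibrations need a closer look. The treatment of low modes after Grimme places each vibration's entropy between that of a harmonic oscillator and that of a free rotor, nearer the rotor the softer the vibration, and keeps zero-point energy and enthalpy harmonic. Under that treatment the step shows a 56.5 kcal/mol barrier above the reactant at its lowest located minimum, in free energy (low modes after Grimme, 1 atm) at ωB97M-V/def2-TZVP//B3LYP-D3(BJ)/def2-SVP in the gas phase. How large is the move from bare electronic energy on the method that built the geometries? Going from electronic energy to free energy (low modes after Grimme, 1 atm) at B3LYP-D3(BJ)/def2-SVP in the gas phase lowers the barrier, counted from the reactant at its lowest located minimum, by 3.2 kcal/mol.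

Does the standard state touch the figure? The other standard state brings a 56.1 kcal/mol barrier above the reactant at its lowest located minimum, in free energy (harmonic, 1 M) at ωB97M-V/def2-TZVP//B3LYP-D3(BJ)/def2-SVP in the gas phase, and with the low modes treated it brings a 56.5 kcal/mol barrier above the reactant at its lowest located minimum, in free energy (low modes after Grimme, 1 M) at ωB97M-V/def2-TZVP//B3LYP-D3(BJ)/def2-SVP in the gas phase.

Now keep the geometries and change the method. The barrier in electronic energy above the reactant at its lowest located minimum in the gas phase, always with the saddle point and the minima on both sides as optimised at B3LYP-D3(BJ)/def2-SVP, comes to 57.2 kcal/mol at B3LYP-D3(BJ)/def2-SVP, 55.8 kcal/mol at B3LYP/6-31G(d), 59.3 kcal/mol at M06-2X/def2-TZVP, 66.7 kcal/mol at ωB97X-D/def2-SVP and 59.7 kcal/mol at ωB97M-V/def2-TZVP. Each method can then be held against the one that built the structures. With B3LYP-D3(BJ)/def2-SVP as the reference, B3LYP/6-31G(d)//B3LYP-D3(BJ)/def2-SVP gives a barrier, counted from the reactant at its lowest located minimum, that is 1.4 kcal/mol lower, in electronic energy in the gas phase. With B3LYP-D3(BJ)/def2-SVP as the reference, M06-2X/def2-TZVP//B3LYP-D3(BJ)/def2-SVP gives a barrier, counted from the reactant at its lowest located minimum, that is 2.1 kcal/mol higher, in electronic energy in the gas phase. With B3LYP-D3(BJ)/def2-SVP as the reference, ωB97X-D/def2-SVP//B3LYP-D3(BJ)/def2-SVP gives a barrier, counted from the reactant at its lowest located minimum, that is 9.5 kcal/mol higher, in electronic energy in the gas phase.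

One question remains on the barrier: what do the surroundings do to it? Two continuum models answer for one solvent. The barrier, counted from the reactant at its lowest located minimum, moves by 0.8 kcal/mol on the way from the gas phase into a conductor-like polarizable continuum model of acetonitrile, at B3LYP-D3(BJ)/def2-SVP, in electronic energy: the two values count as about the same. The barrier, counted from the reactant at its lowest located minimum, moves by 0.7 kcal/mol on the way from the gas phase into the SMD (solvation model based on density) continuum model of acetonitrile, at B3LYP-D3(BJ)/def2-SVP, in electronic energy: the two values count as about the same. The other solvent comes next, again under two models. The barrier, counted from the reactant at its lowest located minimum, moves by 0.4 kcal/mol on the way from the gas phase into a conductor-like polarizable continuum model of toluene, at B3LYP-D3(BJ)/def2-SVP, in electronic energy: the two values count as about the same. The barrier, counted from the reactant at its lowest located minimum, moves by 0.8 kcal/mol on the way from the gas phase into the SMD (solvation model based on density) continuum model of toluene, at B3LYP-D3(BJ)/def2-SVP, in electronic energy: the two values count as about the same.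

Where does the step lead? The path has a reaction energy that comes to 9.4 kcal/mol between the minima at the two ends of the path, in electronic energy at ωB97M-V/def2-TZVP//B3LYP-D3(BJ)/def2-SVP in the gas phase. The geometry's method has a reaction energy that comes to 6.7 kcal/mol between the minima at the two ends of the path, in electronic energy at B3LYP-D3(BJ)/def2-SVP in the gas phase.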